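The question is how high the barrier of the step `NC(=O)[CH:9]=[CH2:3].Fc1c(F)c(F)c([C:4](=[O:7])[O:5][OH:8])c(F)c1F>>NC(=O)[C@H:9]1[CH2:3][O:8]1.Fc1c(F)c(F)c([C:4]([OH:7])=[O:5])c(F)c1F` stands, how long the breaking bonds are at its transition state, and how that transition state looks.

The forecaster could see the structures, the bonds that change, the level and the medium, and it could see no number of the calculation. As drawn, from left to right, this step is an epoxidation of an alkene by a peracid (the Prilezhaev reaction). Partner A is `[CH2:3]=[CH:9]C(N)=O`, which bears C3 and C9, and partner B is `[O:7]=[C:4]([O:5][OH:8])c1c(F)c(F)c(F)c(F)c1F`, which bears C4, O5, H8, O7 and O8. C9 bears the amide group, and C4 carries a ring with five fluorine atoms. As drawn, C3-O8, C9-O8 and H8-O7 form, while O8-O5 and O8-H8 break. C3-C9 drops to a single bond, C4-O7 drops to a single bond, and O5-C4 rises to a double bond.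

The forecaster reasoned that the amide group should make the alkene a poorer nucleophile and should raise the barrier. It reasoned that the five fluorine atoms should weaken the oxygen-oxygen bond and should lower the barrier. The forecaster concluded that these two effects should roughly offset each other. It expected a barrier from the complex somewhat above that of a simple alkene. It expected O8-O5 to be stretched but unbroken at the transition state, since the new carbon-oxygen bonds should be only partly formed. The forecaster reasoned that the proton would move late and that O8-H8 would be only slightly elongated. The forecaster concluded that the transition state should be central and should resemble neither reactants nor products.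

In the calculation, the path has a single stage. Along it the optimised structures have an O8-O5 distance of 1.43 Å at the reactant end of the path and then an O8-O5 distance of 1.83 Å at the transition state. The forecast of 1.85 Å for O8-O5 was 0.02 Å too long, which counts as a hit. The bond from O8 to its proton shows an O8-H8 distance of 0.99 Å at the reactant end of the path and then an O8-H8 distance of 1.01 Å at the transition state. The forecast of 1.02 Å for O8-H8 was 0.01 Å too long, which counts as a hit. Among the bonds that form, C3-O8 at the transition state, 1.98 Å, is shorter than C9-O8, 2.20 Å. The new ring closes with a C3-O8 distance of 1.43 Å at the product end of the path and a C9-O8 distance of 1.43 Å. On the way of the proton, H8-O7 at the transition state, 1.64 Å, is longer than O8-H8, 1.01 Å.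

What do the bond orders say about the look of this structure? By bond order is meant the Wiberg bond order in the IAO basis, by charge the IAO charge, at B3LYP-D3(BJ)/def2-SVP. The bond order of C3-O8 at the transition state, 0.36, is larger than that of C9-O8, 0.26, and the bond order of O8-O5 at the transition state, 0.51, is smaller than that of O8-H8, 0.71. The bonds drawn with a changing order show C3-C9 with a bond order of 1.51 at the transition state, O5-C4 with a bond order of 1.31 and C4-O7 with a bond order of 1.60. Now the progress of each bond: O8-O5 has made 48% of its change in bond order, and C3-O8 has made 39% of its change in bond order. Next, C9-O8 has made 28% of its change in bond order, and H8-O7 has made 11% of its change in bond order. For the proton's old bond, O8-H8 has made 11% of its change in bond order. Along the path H8-O7 and O8-H8 change together. The several forming and breaking bonds have made 27% of their change in bond order on average at the transition state. The blind forecast that the transition state would be central does not hold: the transition state is early.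

Between the partners, partner A has given up 0.32 e of charge at the transition state, and partner B has taken up 0.32 e of charge at the transition state. Among the frontier orbitals, the gap from the HOMO of partner B to the LUMO of partner A at B3LYP-D3(BJ)/def2-SVP, 6.6 eV, is larger than the gap from the HOMO of partner A to the LUMO of partner B at B3LYP-D3(BJ)/def2-SVP, 4.6 eV.

That leaves the energy of the step. Unless something else is named, an energy here is a free energy (low modes after Grimme, 1 atm) at ωB97X-D/def2-TZVP on geometries from B3LYP-D3(BJ)/def2-SVP in the gas phase, and a barrier is counted from the complex of the two partners. On the cost of reshaping the two molecules, the electronic distortion energy of partner A at B3LYP-D3(BJ)/def2-SVP in the gas phase, 4.0 kcal/mol, is smaller than that of partner B, 26.1 kcal/mol. The 4.0 kcal/mol of electronic energy to distort partner A, the 26.1 kcal/mol of electronic energy to distort partner B and the electronic interaction energy of -18.8 kcal/mol between them add up to the barrier of 11.3 kcal/mol in electronic energy above the separated molecules at B3LYP-D3(BJ)/def2-SVP in the gas phase. The whole step comes with a reaction energy of -56.3 kcal/mol in free energy (low modes after Grimme, 1 atm) between the minima at the two ends of the path at ωB97X-D/def2-TZVP//B3LYP-D3(BJ)/def2-SVP in the gas phase. The climb asked for in the question comes out as a barrier of 26.9 kcal/mol in free energy (low modes after Grimme, 1 atm) above the complex of the two partners at ωB97X-D/def2-TZVP//B3LYP-D3(BJ)/def2-SVP in the gas phase. The blind forecast of 22.0 kcal/mol for the barrier in free energy (low modes after Grimme, 1 atm) above the complex of the two partners at ωB97X-D/def2-TZVP//B3LYP-D3(BJ)/def2-SVP in the gas phase was 4.9 kcal/mol too low.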